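Notes to self on `[CH:1]#[N+:6][CH2-:4].C[C:9]1=[CH:7]C1>>C[C@@:9]12C[C@@H:7]1[CH:1]=[N:6][CH2:4]2`. Start with what the drawing shows. In `[CH:1]#[N+:6][CH2-:4]` the nitrogen N6 carries the formal positive charge and sits between two carbon ends: C1, a carbon with one hydrogen, and C4, a methylene end with the formal negative charge. In `C[C:9]1=[CH:7]C1` the double bond C7-C9 lies inside a three-membered ring; C9 carries the methyl group, C7 carries a hydrogen. C1-C7 forms and C4-C9 forms, while C7-C9 drops to a single bond and C1-N6 drops from a triple to a double bond. The product `C[C@]12CN=C[C@H]1C2` has a five-membered ring holding the nitrogen, and it shares an edge with the three-membered ring that stays.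

What would one say without a computer? The forecaster reasoned that the charged partner should be very reactive and should bend at small cost on the way to the saddle point. It reasoned that the ring alkene should need little reshaping of its own. The methyl group on C9 was expected to add only a small penalty. The barrier was therefore expected to be very low. For the reaction energy, the forecaster argued that trading two pi bonds and the charge separation for two sigma bonds should release a lot of energy. It thought that opening up the ring double bond would add to this, and that the fused product would take a part of it back.

Convention for everything below: energies are given in electronic energy at ωB97M-V/def2-TZVP//B3LYP-D3(BJ)/def2-SVP in the gas phase, unless something else is named, and a barrier is counted from the separated molecules. On the height of the saddle point, the blind forecast of 4.0 kcal/mol for the barrier in electronic energy above the separated molecules at ωB97M-V/def2-TZVP//B3LYP-D3(BJ)/def2-SVP in the gas phase came out 1.2 kcal/mol too low, which counts as a hit. The blind forecast of -82.0 kcal/mol for the reaction energy in electronic energy between the separate, relaxed molecules of the two sides at ωB97M-V/def2-TZVP//B3LYP-D3(BJ)/def2-SVP in the gas phase came out 18.6 kcal/mol too high.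

Now the same geometries at other levels. Side by side, the barrier in electronic energy above the separated molecules in the gas phase, always with the saddle point and the minima on both sides as optimised at B3LYP-D3(BJ)/def2-SVP, comes to 2.9 kcal/mol at B3LYP-D3(BJ)/def2-SVP, 2.1 kcal/mol at PBE0-D3(BJ)/def2-SVP, 4.8 kcal/mol at ωB97X-D/def2-SVP and 5.2 kcal/mol at ωB97M-V/def2-TZVP. Against the geometry's own level, in electronic energy in the gas phase, the change from B3LYP-D3(BJ)/def2-SVP to PBE0-D3(BJ)/def2-SVP//B3LYP-D3(BJ)/def2-SVP moves the barrier, counted from the separated molecules, by 0.8 kcal/mol, which counts as about the same. For the other small-basis functional, in electronic energy in the gas phase, the change from B3LYP-D3(BJ)/def2-SVP to ωB97X-D/def2-SVP//B3LYP-D3(BJ)/def2-SVP raises the barrier, counted from the separated molecules, by 2.0 kcal/mol.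

The media come at the end of these notes. With acetonitrile, going from the gas phase to a conductor-like polarizable continuum model of acetonitrile at B3LYP-D3(BJ)/def2-SVP, in electronic energy, raises the barrier, counted from the separated molecules, by 1.7 kcal/mol. With the second acetonitrile model, going from the gas phase to the SMD (solvation model based on density) continuum model of acetonitrile at B3LYP-D3(BJ)/def2-SVP, in electronic energy, raises the barrier, counted from the separated molecules, by 1.6 kcal/mol. With toluene, going from the gas phase to a conductor-like polarizable continuum model of toluene at B3LYP-D3(BJ)/def2-SVP, in electronic energy, moves the barrier, counted from the separated molecules, by 0.9 kcal/mol, which counts as about the same. And finally, going from the gas phase to the SMD (solvation model based on density) continuum model of toluene at B3LYP-D3(BJ)/def2-SVP, in electronic energy, raises the barrier, counted from the separated molecules, by 1.2 kcal/mol.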